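`C[C:3](=O)[NH:4][C:1](N)=[O:2]`

Four atoms carry the whole change: C3, N4, C1 and O2, and at the saddle point these reacting atoms form a ring of four atoms. The reactant `C[C:3](=O)[NH:4][C:1](N)=[O:2]` has the acetyl carbon C3 bonded to N4, and N4 bonded to the urea carbon C1, whose carbonyl oxygen is O2. In the product `[H]/[N:4]=[C:1](\N)[O:2][C:3](C)=O` the acetyl group sits on O2.

Which bonds must change for that? C3-O2 forms and N4-C3 breaks. N4-C1 rises to a double bond, and C1-O2 drops to a single bond. N4 keeps its hydrogen throughout, and the amino group on C1 and the methyl group on C3 stay where they are. The acetyl group thus passes from nitrogen to oxygen across C1.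

At which level were the structures found? The saddle point and the two minima beside it were optimised at B3LYP-D3(BJ)/def2-SVP in the gas phase; each further level is a single point on those structures. For what comes next, energies are given in electronic energy at B3LYP-D3(BJ)/def2-SVP in the gas phase, unless something else is named, and a barrier is counted from the minimum at the reactant end of the path.

How high is the climb to the four-membered ring, and what does each level make of it? In the calculation, with the saddle point and the minima on both sides kept as optimised at B3LYP-D3(BJ)/def2-SVP, the barrier in electronic energy above the minimum at the reactant end of the path in the gas phase comes to 44.4 kcal/mol at B3LYP-D3(BJ)/def2-SVP, 44.2 kcal/mol at B3LYP/def2-SVP, 44.2 kcal/mol at M06-2X/def2-TZVP and 42.3 kcal/mol at ωB97M-V/def2-TZVP.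

What does the dispersion term contribute at the geometry's own level? Here, at B3LYP-D3(BJ)/def2-SVP, in electronic energy, the D3(BJ) dispersion term moves the barrier, counted from the minimum at the reactant end of the path, by 0.2 kcal/mol, which counts as about the same.

How does the product minimum lie against the reactant minimum? The geometry's own level gives a 26.0 kcal/mol reaction energy in electronic energy between the minima at the two ends of the path at B3LYP-D3(BJ)/def2-SVP in the gas phase. Leaving out the dispersion term, one finds a 25.8 kcal/mol reaction energy in electronic energy between the minima at the two ends of the path at B3LYP/def2-SVP//B3LYP-D3(BJ)/def2-SVP in the gas phase. The next level yields a 22.8 kcal/mol reaction energy in electronic energy between the minima at the two ends of the path at M06-2X/def2-TZVP//B3LYP-D3(BJ)/def2-SVP in the gas phase. The remaining level comes to a 23.4 kcal/mol reaction energy in electronic energy between the minima at the two ends of the path at ωB97M-V/def2-TZVP//B3LYP-D3(BJ)/def2-SVP in the gas phase.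

What is the shift of the barrier against the geometry's own level, taken in the same order of levels? For the first of the two triple-zeta levels, in electronic energy in the gas phase, the change from B3LYP-D3(BJ)/def2-SVP to M06-2X/def2-TZVP//B3LYP-D3(BJ)/def2-SVP moves the barrier, counted from the minimum at the reactant end of the path, by 0.2 kcal/mol, which counts as about the same. For the other, in electronic energy in the gas phase, the change from B3LYP-D3(BJ)/def2-SVP to ωB97M-V/def2-TZVP//B3LYP-D3(BJ)/def2-SVP lowers the barrier, counted from the minimum at the reactant end of the path, by 2.1 kcal/mol.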